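Look first at the alkene `CC/[CH:3]=[CH:1]/C`: C3 carries an ethyl group and C1 a methyl group. Now look at the ring `[cH:2]1[cH:10][n:6][n:4][cH:8][n:9]1`, which has six atoms, three of them nitrogen. C10 and C8 each carry a hydrogen; C10 sits next to N6, and C8 sits between N4 and N9. The whole step is `[cH:2]1[cH:10][n:6][n:4][cH:8][n:9]1.CC/[CH:3]=[CH:1]/C>>CC[C@@H:3]1[C@H:10]2[CH:2]=[N:9][C@H:8]([N:4]=[N:6]2)[C@H:1]1C`. The step drawn here, read from left to right, is a Diels-Alder reaction of an azine with an alkene. Two bonds form, C10-C3 and C8-C1, and C3-C1 drops to a single bond.

What barrier would you look for from these structures? The forecaster reasoned that the occupied orbital of the alkene would pair with the empty orbital of the ring. It reasoned that the ethyl and methyl groups would favour that pairing. The forecaster thought that the ring would be a weak performer with no activating group, and that a simple alkyl alkene would be a weak partner. The forecaster concluded that the barrier would stand well above those of strongly activated partners. It argued that the stabilisation lost from the ring and the new nitrogen-nitrogen double bond would eat into the gain from two new sigma bonds, so the product should lie below the reactants by a limited amount.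

Before any number, fix the convention: unless the sentence names something else, read every energy as electronic energy at ωB97M-V/def2-TZVP on geometries from B3LYP-D3(BJ)/def2-SVP in the gas phase and every barrier as measured from the separated molecules. So how high is the saddle point? The calculation gives a barrier of 20.2 kcal/mol above the separated molecules, in electronic energy at ωB97M-V/def2-TZVP//B3LYP-D3(BJ)/def2-SVP in the gas phase. The blind forecast of 27.0 kcal/mol for the barrier in electronic energy above the separated molecules at ωB97M-V/def2-TZVP//B3LYP-D3(BJ)/def2-SVP in the gas phase proved 6.8 kcal/mol too high.

What happens as you change the kind of energy? Take zero-point energy on board and you reach a barrier of 22.0 kcal/mol above the separated molecules, in electronic energy with zero-point energy at ωB97M-V/def2-TZVP//B3LYP-D3(BJ)/def2-SVP in the gas phase. Enthalpy brings you to a barrier of 21.1 kcal/mol above the separated molecules, in enthalpy at ωB97M-V/def2-TZVP//B3LYP-D3(BJ)/def2-SVP in the gas phase. Harmonic free energy stands at a barrier of 35.6 kcal/mol above the separated molecules, in free energy (harmonic, 1 atm) at ωB97M-V/def2-TZVP//B3LYP-D3(BJ)/def2-SVP in the gas phase.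

What does the treatment of low modes after Grimme do? It gives each vibration an entropy between that of a harmonic oscillator and that of a free rotor, closer to the rotor the softer the vibration, while every other vibrational term stays harmonic. With that treatment you find a barrier of 35.8 kcal/mol above the separated molecules, in free energy (low modes after Grimme, 1 atm) at ωB97M-V/def2-TZVP//B3LYP-D3(BJ)/def2-SVP in the gas phase. Turn to the other standard state and harmonic free energy comes to a barrier of 33.7 kcal/mol above the separated molecules, in free energy (harmonic, 1 M) at ωB97M-V/def2-TZVP//B3LYP-D3(BJ)/def2-SVP in the gas phase. The low-mode treatment at that standard state yields a barrier of 33.9 kcal/mol above the separated molecules, in free energy (low modes after Grimme, 1 M) at ωB97M-V/def2-TZVP//B3LYP-D3(BJ)/def2-SVP in the gas phase.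

Now count from the complex of the two partners. There you find a barrier of 24.9 kcal/mol above the complex of the two partners, in electronic energy at ωB97M-V/def2-TZVP//B3LYP-D3(BJ)/def2-SVP in the gas phase. Its free-energy partner is a barrier of 29.5 kcal/mol above the complex of the two partners, in free energy (harmonic, 1 atm) at ωB97M-V/def2-TZVP//B3LYP-D3(BJ)/def2-SVP in the gas phase. How far apart do the two zeros lie? Counted from the complex of the two partners the barrier in electronic energy at B3LYP-D3(BJ)/def2-SVP in the gas phase is 6.7 kcal/mol higher than counted from the separated molecules. One caution: in a basis of this size each partner borrows the other's basis functions once the two are close, which lowers the complex and the transition state by a few kcal/mol against the separated molecules (basis-set superposition).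

Where does the step lead? The path ends with a reaction energy that comes to -14.4 kcal/mol between the minima at the two ends of the path, in electronic energy at ωB97M-V/def2-TZVP//B3LYP-D3(BJ)/def2-SVP in the gas phase. The geometry level has a reaction energy that comes to -8.5 kcal/mol between the minima at the two ends of the path, in electronic energy at B3LYP-D3(BJ)/def2-SVP in the gas phase. The relaxed molecules show a reaction energy that comes to -19.2 kcal/mol between the separate, relaxed molecules of the two sides, in electronic energy at ωB97M-V/def2-TZVP//B3LYP-D3(BJ)/def2-SVP in the gas phase. The blind forecast of -12.0 kcal/mol for the reaction energy in electronic energy between the separate, relaxed molecules of the two sides at ωB97M-V/def2-TZVP//B3LYP-D3(BJ)/def2-SVP in the gas phase proved 7.2 kcal/mol too high.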